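The question is which bonds change in the step `C[C:7](C[NH:4][CH:5](C)C)=[O:8]>>C[C:7]1([O:8][CH:5](C)C)C[NH:4]1`, and what barrier the calculation gives it.

The reactant `C[C:7](=[O:8])C[NH:4][CH:5](C)C` is a ketone with a secondary amine on its chain. The carbonyl carbon C7 carries a methyl group and a methylene group, and its double bond goes to the oxygen O8. That methylene group links C7 to the nitrogen N4. N4 carries one hydrogen, the methylene group and C5. C5 is the carbon of an isopropyl group that is bonded to the nitrogen, and it also carries one hydrogen and two methyl groups. By its class are meant the steps of two public data sets, computed anew, that share its pattern of bonds formed, broken and changed in order between the same elements.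

In this step the isopropyl group changes its partner. C5-N4 breaks and C5-O8 forms, so C5 passes from the nitrogen to the oxygen. N4-C7 forms, so the nitrogen takes up a bond to the carbonyl carbon, and C7-O8 drops to a single bond. At the saddle point the reacting atoms form a ring of four atoms, linked in the sequence N4, C5, O8, C7 and back to N4. The methyl group on C7, the two methyl groups on C5 and the hydrogens on C5 and N4 stay where they are drawn.

The product `C[CH:5](C)[O:8][C:7]1(C)C[NH:4]1` has a new ring of three atoms, made up of C7, the methylene carbon and N4. C7 now bears the methyl group and the isopropyl group's oxygen, O8, which is an ether oxygen. N4 now bears its hydrogen and the two ring bonds.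

Counted from the minimum at the reactant end of the path: electronic energies, gas phase, geometries from B3LYP-D3(BJ)/def2-SVP throughout. From B3LYP/def2-SVP to B3LYP-D3(BJ)/def2-SVP this step's barrier goes from 92.7 kcal/mol to 92.1 kcal/mol: by -0.6 kcal/mol. Of its class 96 steps are computed alike: for them that move has a median of -0.3 kcal/mol, and eight of ten lie between -1.0 kcal/mol and +0.2 kcal/mol: this step lies inside that span. A small median move, -0.3 kcal/mol: what counts on a next step of this class computed alike is the allowance, 0.7 kcal/mol around the barrier at B3LYP/def2-SVP with the median added: it held in eight of ten or more of these steps. This step's own sum, 92.4 kcal/mol, misses its barrier at B3LYP-D3(BJ)/def2-SVP by 0.3 kcal/mol: within the allowance; with nothing added the two barriers lie 0.6 kcal/mol apart; this step is one of the 96 steps counted.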